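On seeing the structures, the forecaster thought that the chain of sulfur, nitrogen and carbon should be a reactive dipole high in energy. I write the step out: `CCc1cccc([C:9]#[N+:8][S-:1])c1.Br[C:6]#[CH:7]>>CCc1cccc(-[c:9]2[n:8][s:1][cH:7][c:6]2Br)c1`. The step drawn here, read from left to right, is a 1,3-dipolar cycloaddition of a nitrile sulfide to an alkyne. Partner A is `CCc1cccc([C:9]#[N+:8][S-:1])c1`, which bears S1, N8 and C9, and partner B is `[CH:7]#[C:6]Br`, which bears C6 and C7.

I read the drawing before anything else. S1 is one end of the chain and C9 is the other, with N8 between them. C9 carries the aryl ring with its ethyl group. Partner B is a short molecule: two carbons joined by a triple bond. C6 carries bromine and C7 carries hydrogen. Which end goes where? The drawing settles that. Two bonds form, C9-C6 and S1-C7. Sulfur goes to the hydrogen end of the alkyne. The aryl-bearing carbon goes to the bromine end. The drawn product has a ring of five atoms: S1, N8, C9, C6 and C7. Bromine stays on C6 in that ring. The aryl group stays on C9.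

Now the forecaster's road to a barrier. It reasoned that forming this ring should release a great deal of energy. It expected that drive and the high-lying dipole to keep the climb from the complex down. It thought that a halogen on the alkyne should bring no exceptional activation. That is the reasoning on the barrier.

Next the lengths. The forecaster reasoned that sulfur-carbon bonds are long and that sulfur's large orbitals overlap at long distance. It expected S1-C7 to stand wide open at the saddle point. It thought that bromine should hamper close approach to C6. It guessed a separation for C9-C6 as well. The forecaster concluded that the strong release of energy and the long forming bonds should mean an early transition state.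

I turn to the calculation. What follows is electronic energy at ωB97M-V/def2-TZVP on geometries from B3LYP-D3(BJ)/def2-SVP in the gas phase wherever nothing else is named, with each barrier counted from the complex of the two partners. For the whole step it finds a reaction energy in electronic energy between the minima at the two ends of the path at ωB97M-V/def2-TZVP//B3LYP-D3(BJ)/def2-SVP in the gas phase that comes to -83.3 kcal/mol.

How do the frontier orbitals of the partners face each other? Partner A has the HOMO of partner A at -5.7 eV at B3LYP-D3(BJ)/def2-SVP and the LUMO of partner A at -1.9 eV at B3LYP-D3(BJ)/def2-SVP. Partner B has the HOMO of partner B at -7.4 eV at B3LYP-D3(BJ)/def2-SVP and the LUMO of partner B at 0.0 eV at B3LYP-D3(BJ)/def2-SVP. The gap from the HOMO of partner A to the LUMO of partner B at B3LYP-D3(BJ)/def2-SVP, 5.7 eV, and the gap from the HOMO of partner B to the LUMO of partner A at B3LYP-D3(BJ)/def2-SVP, 5.6 eV, are about the same.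

What does the climb cost each partner? The electronic distortion energy of partner A at B3LYP-D3(BJ)/def2-SVP in the gas phase, 11.7 kcal/mol, and that of partner B, 11.0 kcal/mol, are about the same. Against that stands an electronic interaction energy of -15.5 kcal/mol between the two distorted partners at the transition state at B3LYP-D3(BJ)/def2-SVP in the gas phase.

Next, the surroundings. Going from the gas phase to the SMD (solvation model based on density) continuum model of toluene at B3LYP-D3(BJ)/def2-SVP, in electronic energy, raises the barrier, counted from the separated molecules, by 1.9 kcal/mol. Going from the gas phase to the SMD (solvation model based on density) continuum model of acetonitrile at B3LYP-D3(BJ)/def2-SVP, in electronic energy, raises the barrier, counted from the separated molecules, by 2.4 kcal/mol.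

Back to the barrier from the complex. On the geometries optimised at B3LYP-D3(BJ)/def2-SVP, the saddle point's and those of the minima on both sides, the barrier in electronic energy above the complex of the two partners in the gas phase comes to 15.0 kcal/mol at B3LYP-D3(BJ)/def2-SVP, 15.7 kcal/mol at B3LYP-D3(BJ)/def2-TZVP, 19.1 kcal/mol at M06-2X/def2-TZVP, 14.2 kcal/mol at PBE0-D3(BJ)/def2-SVP and 17.4 kcal/mol at ωB97M-V/def2-TZVP. The blind forecast of 12.0 kcal/mol for the barrier in electronic energy above the complex of the two partners at ωB97M-V/def2-TZVP//B3LYP-D3(BJ)/def2-SVP in the gas phase came out 5.4 kcal/mol too low.

Now the saddle point itself. The optimised structure has C9-C6 at 2.40 Å at the transition state. The forecast of 2.35 Å for C9-C6 came out 0.05 Å too short, which counts as a hit. In the same structure I find S1-C7 at 2.66 Å. The forecast of 2.30 Å for S1-C7 came out 0.36 Å too short. I look on to the finished ring, which has C9-C6 at 1.45 Å at the product end of the path and S1-C7 at 1.72 Å.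

How far have the bonds come? The charges are IAO charges and the bond orders are of Wiberg's kind, in the IAO basis, at B3LYP-D3(BJ)/def2-SVP. The saddle point has C9-C6 with a bond order of 0.20 at the transition state and S1-C7 with a bond order of 0.25. In the dipole and the alkyne I read C9-N8 with a bond order of 2.20 and C6-C7 with a bond order of 2.59. Charge moves between the partners too: partner A has given up 0.11 e of charge at the transition state, and partner B has taken up 0.11 e of charge at the transition state. On sulfur I set -0.11 e on S1 at the reactant end of the path beside 0.05 e on S1 at the transition state.

Now the shape of the path. Along the path the bonds change in one stage. The step shows a synchronicity of 0.89 at the transition state. At the transition state, S1-C7 and C9-C6 are about equally far along. C9-C6 has covered 17% of the way to its product bond order at the transition state, and S1-C7 has covered 21% of the way to its product bond order. The two forming bonds have made 19% of their change in bond order on average. The blind forecast that the transition state would be early holds: this is an early transition state.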